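Question: for the step `Br[C:7]([CH:1]=[CH2:6])=[CH2:4].C1COC([CH:8]=[O:9])O1>>Br[C:7]1=[CH:1][CH2:6][C@@H:8](C2OCCO2)[O:9][CH2:4]1`, how high is the barrier, and how many numbers can one saddle point carry?

C6-C8 forms and C4-O9 forms, and these two new bonds close a ring. Among the drawn bonds none breaks outright: C6-C1 drops to a single bond, C7-C4 drops to a single bond, C8-O9 drops to a single bond, and C1-C7 rises to a double bond. C4 and C6 are the two methylene ends of the diene, C8 is the aldehyde carbon and O9 is its oxygen. The ring of the product holds six atoms: C7, C1, C6, C8, O9 and C4. The bromine stays on C7, and the five-membered ring with its two oxygens stays on C8. At the saddle point the reacting atoms form a ring of six atoms, and the shape is endo.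

As drawn, from left to right, this step is a hetero-Diels-Alder reaction of a diene with a heterodienophile.

Three questions stay open. From which starting point is the barrier counted? What does each level of theory give on the same structures? What does a continuum solvent do to the number?

The answer rests on one convention. Unless the sentence names something else, read every energy as electronic energy at ωB97M-V/def2-TZVP on geometries from B3LYP-D3(BJ)/def2-SVP in the gas phase and every barrier as measured from the separated molecules.

On that footing, the calculation finds a 20.1 kcal/mol barrier at ωB97M-V/def2-TZVP//B3LYP-D3(BJ)/def2-SVP in the gas phase, in electronic energy, above the separated molecules. The two molecules also meet in a complex, the minimum at the reactant end of the path, and this minimum is a starting point of its own. Seen from there, the same saddle point has a 22.2 kcal/mol barrier at ωB97M-V/def2-TZVP//B3LYP-D3(BJ)/def2-SVP in the gas phase, in electronic energy, above the complex of the two partners.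

What separates the two zeros at the level of the geometries? Counted from the complex of the two partners the barrier in electronic energy at B3LYP-D3(BJ)/def2-SVP in the gas phase is 4.2 kcal/mol higher than counted from the separated molecules. One caution: in a basis of this size each partner borrows the other's basis functions once the two are close, which lowers the complex and the transition state by a few kcal/mol against the separated molecules (basis-set superposition).

Now the level of theory, with the structures held fixed. What does each method make of them? One set of structures, the saddle point and the minima on both sides as optimised at B3LYP-D3(BJ)/def2-SVP, gives a barrier in electronic energy above the separated molecules in the gas phase of 13.4 kcal/mol at B3LYP-D3(BJ)/def2-SVP, 22.3 kcal/mol at B3LYP/6-31G(d), 11.9 kcal/mol at PBE0-D3(BJ)/def2-SVP, 21.6 kcal/mol at ωB97X-D/def2-TZVP and 20.1 kcal/mol at ωB97M-V/def2-TZVP. The shifts against the level of the geometries come next, taken in turn. First, set against B3LYP-D3(BJ)/def2-SVP, B3LYP/6-31G(d)//B3LYP-D3(BJ)/def2-SVP raises the barrier, counted from the separated molecules, by 8.9 kcal/mol; both barriers are in electronic energy in the gas phase. Next, set against B3LYP-D3(BJ)/def2-SVP, PBE0-D3(BJ)/def2-SVP//B3LYP-D3(BJ)/def2-SVP lowers the barrier, counted from the separated molecules, by 1.5 kcal/mol; both barriers are in electronic energy in the gas phase. Then, set against B3LYP-D3(BJ)/def2-SVP, ωB97X-D/def2-TZVP//B3LYP-D3(BJ)/def2-SVP raises the barrier, counted from the separated molecules, by 8.2 kcal/mol; both barriers are in electronic energy in the gas phase.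

Continuum solvent enters at the end, with one polar medium and one apolar medium, each under two models. For the first medium, going from the gas phase to a conductor-like polarizable continuum model of acetonitrile at B3LYP-D3(BJ)/def2-SVP, in electronic energy, raises the barrier, counted from the separated molecules, by 1.7 kcal/mol, and going from the gas phase to the SMD (solvation model based on density) continuum model of acetonitrile at B3LYP-D3(BJ)/def2-SVP, in electronic energy, raises the barrier, counted from the separated molecules, by 1.2 kcal/mol. For the second medium, going from the gas phase to a conductor-like polarizable continuum model of toluene at B3LYP-D3(BJ)/def2-SVP, in electronic energy, moves the barrier, counted from the separated molecules, by 0.9 kcal/mol: the two values count as about the same, and going from the gas phase to the SMD (solvation model based on density) continuum model of toluene at B3LYP-D3(BJ)/def2-SVP, in electronic energy, moves the barrier, counted from the separated molecules, by 0.8 kcal/mol: the two values count as about the same.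

Where does the step lead? The step has a -24.9 kcal/mol reaction energy at B3LYP-D3(BJ)/def2-SVP in the gas phase, in electronic energy, between the minima at the two ends of the path. The path shows a -25.9 kcal/mol reaction energy at ωB97M-V/def2-TZVP//B3LYP-D3(BJ)/def2-SVP in the gas phase, in electronic energy, between the minima at the two ends of the path.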